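Cyclobutyl member: `[CH:7]#[CH:1].C1CC(O[BH:2]OC2CCC2)C1>>C1CC(O[B:2](OC2CCC2)[CH:7]=[CH2:1])C1`

Cyclopropyl member: `[CH:7]#[CH:1].C1CC1O[BH:2]OC1CC1>>C1CC1O[B:2](OC1CC1)[CH:7]=[CH2:1]`

The two reactions drawn here belong to one class: read from left to right, each is a hydroboration of an alkyne by a free monomeric borane, boron and hydrogen adding to one side over four centres.

The single change between the two structures: the ring on the borane's oxygens is a four-carbon ring in the cyclobutyl member and a three-carbon ring in the cyclopropyl member. Each borane carries two copies of its ring. Everything else is shared, so I describe it once. The alkyne is acetylene: C7 and C1 joined by a triple bond, each with one hydrogen. In the borane, B2 holds one hydrogen, H2, and two oxygens, and each oxygen holds one ring through a ring carbon. Two bonds form and one breaks, all in the same step: C7-B2 forms, C1-H2 forms, and B2-H2 breaks. C7-C1 is drawn as a triple bond on the left and as a double bond on the right. Note the position of the changed group: the oxygen lies between B2 and the ring, so the ring sits on no atom that gains or loses a bond, and next to none. In each product, B2 holds C7 of a terminal carbon-carbon double bond and keeps both oxygens with their rings, while the former H2 sits on C1.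

Either member's barrier starts from the separated molecules; the kind of energy and the level stay the same throughout: electronic energy, at B3LYP-D3(BJ)/def2-SVP; no structure is optimised anew in the solvent model: the geometries are the gas-phase ones; no lower barrier is named where the two lie within 1.0 kcal/mol.

The cyclobutyl member's barrier stands at 31.5 kcal/mol and the cyclopropyl member's at 29.6 kcal/mol in the gas phase, a gap of 1.9 kcal/mol with the cyclopropyl member as the lower.

In a conductor-like polarizable continuum model of toluene the calculation gives 31.0 kcal/mol for the cyclobutyl member and 28.8 kcal/mol for the cyclopropyl member; between the two lies a gap of 2.2 kcal/mol, the cyclopropyl member being the lower.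

Set against the gas phase, the conductor-like model of toluene moves the cyclobutyl member's barrier by -0.5 kcal/mol and the cyclopropyl member's by -0.8 kcal/mol; the gap, the cyclopropyl member's barrier less the cyclobutyl member's, goes from -1.9 kcal/mol to -2.2 kcal/mol: a move of 0.3 kcal/mol.

Taking the counted pairs of the class together, 37 pairs of 43 reactions, the sizes of the moves have these medians: 0.6 kcal/mol for a barrier, 0.2 kcal/mol for a gap; for eight of ten gaps the move is 0.6 kcal/mol or less; of the 30 pairs whose gap is called in the gas phase, the order in the conductor-like model of toluene is the same in 30, the reverse in none and too close to call in none; this pair is one of those counted.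

When a further pair of the class is taken up, the gap in the conductor-like model of toluene is estimated as the gap in the gas phase, plus or minus 0.6 kcal/mol in eight cases of ten; against a gap's 0.2 kcal/mol, a barrier's own median move is 0.6 kcal/mol: twice as much or more; these numbers are on the change of medium alone, not on how true the continuum model is.

With 0.3 kcal/mol, the move of this pair's gap lies within the allowance of 0.6 kcal/mol; the cyclopropyl member has the lower barrier in the gas phase and in the conductor-like model of toluene alike: the order holds.

How often such an estimate holds was counted on some computed cases of the class; for further cases it may hold less often.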